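On first seeing `O=C1OC1O` beside `O=CO`, the forecaster pictured the reacting atoms as a closed array in which the hydroxyl proton would be handed from one oxygen to another while carbon is exchanged between carbons. The drawn structures set the frame for that thought. In the reactant `O=[C:4]1O[CH:7]1[OH:1]`, C4 and C7 belong to a three-membered ring, C7 carries the hydroxyl oxygen O1, and O1 carries H1. In `O[CH:6]=[O:8]`, C6 is doubly bonded to O8. In the single product `O=[C:4](O[CH:7]=[O:1])[CH:6](O)[OH:8]`, C6-C4 is a new bond, O8-H1 is a new bond, C4-C7 is lost and O1-H1 is lost. C7-O1 rises to a double bond and C6-O8 drops to a single bond.

The barrier came next in the forecaster's reasoning. The forecaster argued that a carbon-carbon single bond would have to be given up. It reasoned that the new carbon-carbon bond would have to be made to a carbon that should be only weakly electrophilic. The forecaster judged the migrating acyl carbon to be electrophilic as well, so that the polarity of the two carbons should be mismatched. It thought that contact between the hydroxyl group and the carbonyl oxygen of the acid would give back some energy, and it expected this to change the estimate only slightly.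

On the proton, the forecaster reasoned that protonation of O8 should activate C6 towards attack. It reasoned further that removing the proton from O1 should push electrons towards C7 and help to expel C4. The proton transfer was therefore expected to be at least as advanced as the change in the carbon framework. The forecaster thought the carbonyl oxygen of the acid would be a weak base, so it guessed a proton somewhat beyond the middle between the two oxygens. For the overall position, the forecaster argued that the energy released should pull the saddle point towards the reactants, and that the advanced proton should pull it towards the product. It concluded that the transition state would be central.

The RGD1 data set gives the saddle point and the energies: electronic energies at B3LYP-D3/TZVP in the gas phase, each side as the set optimised it, each molecule on its own. Ours, on the set's geometries, are the bond orders (Wiberg, IAO basis) and the IAO charges, at B3LYP-D3(BJ)/def2-SVP. The set assigned the saddle point to this reaction with a trained classifier, and it reports no path followed from it at a DFT level.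

At the saddle point the reacting atoms form a ring of six atoms. The accepting side of the proton is taken up here: the optimised structure has O8-H1 measuring 1.06 Å at the transition state, with a bond order of 0.61 for O8-H1. The forecast of 1.12 Å for O8-H1 came out 0.06 Å too long, which counts as a hit. On the donor side the same structure shows O1-H1 measuring 1.43 Å and a bond order of 0.24 for O1-H1. Regarding this distance, the forecast of 1.35 Å for O1-H1 came out 0.08 Å too short, which counts as a hit.

The carbon framework is described by C6-C4 measuring 2.31 Å and C4-C7 measuring 1.80 Å. In bond orders, the bond order of C6-C4 at the transition state, 0.25, is smaller than that of O8-H1, 0.61, and the bond order of C4-C7 at the transition state, 0.47, is larger than that of O1-H1, 0.24. The two carbon-oxygen bonds that change their order stand at a bond order of 1.51 for C7-O1 at the transition state and a bond order of 1.29 for C6-O8.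

How far has each bond come, as a share of its own change? For the proton, O8-H1 has made 74% of its change in bond order, and O1-H1 has made 74% of its change in bond order. For the carbons, C6-C4 has made 27% of its change in bond order, and C4-C7 has made 49% of its change in bond order. On average the four forming and breaking bonds stand at 56% of their change in bond order. As to where this places the saddle point between the two sides, the blind forecast that the transition state would be central holds: this is a central transition state.

The energies remain. The data set has a reaction energy that comes to -30.2 kcal/mol. For the way back it gives a reverse barrier of 63.5 kcal/mol above the product. In the forward direction the calculation finds a 33.3 kcal/mol barrier above the separate reactants. The blind forecast of 45.0 kcal/mol for the barrier came out 11.7 kcal/mol too high.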